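`C[C:1]#[N+:5][N-:8]/[CH:7]=[C:6](/C1CCCC1)[CH3:9]`

The nitrile carbon C1 of the reactant carries a methyl group and is triply bonded to N5, which bears a formal positive charge. N5 is joined to N8, which bears a formal negative charge. N8 carries the vinyl unit, in which C7, with one hydrogen, is double-bonded to C6. C6 bears a cyclopentyl ring and the methyl carbon C9, which holds H9. Drawn with its labels, the reaction is `C[C:1]#[N+:5][N-:8]/[CH:7]=[C:6](/C1CCCC1)[CH3:9]>>C/[CH:1]=[N:5]/[N:8]=[CH:7]\[C:6](C1CCCC1)=[CH2:9]`. The step drawn here, read from left to right, is a [1,6] shift of hydrogen from a methyl group, cis to the dipole on the far carbon of the vinyl group, to the nitrile carbon of an N-vinyl nitrile imine, giving an azine. This shift is one of two rival steps of this nitrile imine, and this calculation does not show it to beat the other, ring closure to a 4H-pyrazole. H9 passes between the two ends of the chain that runs through C9, C6, C7, N8, N5 and C1: the H9-C9 bond breaks and the H9-C1 bond forms. In the same step, C9-C6 rises to a double bond, C7-N8 rises to a double bond and C6-C7 drops to a single bond, while the triple bond N5-C1 becomes a double bond. In the product, the formal charges are gone, C1 bears the former H9 beside its methyl group, and C9 is a methylene end. Geometries from B3LYP-D3(BJ)/def2-SVP; on them electronic energies in the gas phase, barriers from the reactant at its lowest located minimum. This step's barrier is 25.7 kcal/mol at B3LYP-D3(BJ)/def2-SVP and 27.3 kcal/mol at ωB97M-V/def2-TZVP: it moves by +1.6 kcal/mol. In its class 99 steps are computed alike, median move +1.3 kcal/mol; the middle eight tenths reach from -0.2 kcal/mol to +2.3 kcal/mol: this step lies inside that span. The steps scatter around the class's median move, +1.3 kcal/mol, by more than its size, so mind the allowance first; for a next step of this class computed alike, add the class's median to its barrier at B3LYP-D3(BJ)/def2-SVP and allow 1.5 kcal/mol either way for the barrier at ωB97M-V/def2-TZVP: it held in eight of ten or more of these steps. Left as it stands, this step's 25.7 kcal/mol at B3LYP-D3(BJ)/def2-SVP lies 1.6 kcal/mol from its barrier at ωB97M-V/def2-TZVP; the class's median added gives a sum of 27.0 kcal/mol, 0.3 kcal/mol away: within the allowance. The 99 steps counted include this step.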